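How high is the barrier of this step, and from where should I count it?

Look first at the drawing: `CC(C)/[CH:1]=[S+:5]/[O-:3].C1CC([CH:9]=[CH2:2])C1>>CC(C)[C@@H:1]1[S:5][O:3][CH2:2][C@@H:9]1C1CCC1`. C1 carries an isopropyl group and is double-bonded to S5, and S5 carries the oxygen O3. C9 carries a cyclobutane ring and is double-bonded to the methylene end C2. As drawn, from left to right, this step is a 1,3-dipolar cycloaddition of a sulfine (a thiocarbonyl oxide) to an alkene. C1-C9 forms and O3-C2 forms. C1-S5 drops to a single bond, and C9-C2 drops to a single bond. The new ring holds C1, C9, C2, O3 and S5. The reacting atoms form a ring of five atoms at the transition state, in the endo arrangement.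

From the structures, a forecaster reasoned that the alkene was essentially unactivated. The forecaster judged the cyclobutyl group a simple alkyl substituent with only weak electron release. It expected no strong polarisation that might lower the barrier. The barrier should lack the help of a strongly activated partner. The forecaster reasoned that trading two double bonds for two new single bonds should be clearly downhill. It expected the sulfur-oxygen link to weaken to an ordinary single bond and temper the gain. Lone-pair repulsion between the adjacent sulfur and oxygen should temper it as well.

Now to the calculation. The level is ωB97M-V/def2-TZVP//B3LYP-D3(BJ)/def2-SVP in the gas phase and the energies are given in electronic energy, unless something else is named; a barrier is counted from the separated molecules. The calculation gives a 21.9 kcal/mol barrier in electronic energy above the separated molecules at ωB97M-V/def2-TZVP//B3LYP-D3(BJ)/def2-SVP in the gas phase. On this height, the blind forecast of 22.0 kcal/mol for the barrier in electronic energy above the separated molecules at ωB97M-V/def2-TZVP//B3LYP-D3(BJ)/def2-SVP in the gas phase lies 0.1 kcal/mol over the calculated value and counts as a hit.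

Now to your second question. A second count gives a 26.1 kcal/mol barrier in electronic energy above the complex of the two partners at ωB97M-V/def2-TZVP//B3LYP-D3(BJ)/def2-SVP in the gas phase. Both numbers describe one saddle point. Now compare the two zeros directly. Counted from the complex of the two partners the barrier in electronic energy at B3LYP-D3(BJ)/def2-SVP in the gas phase is 7.8 kcal/mol higher than counted from the separated molecules. The depth of the complex is no sharp number here: in a double-zeta basis close partners borrow each other's basis functions, and that lowers both the complex and the transition state by a few kcal/mol against the separated molecules.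

Next, keep the geometries and change only the method. The barrier in electronic energy above the separated molecules in the gas phase, always with the saddle point and the minima on both sides as optimised at B3LYP-D3(BJ)/def2-SVP, comes to 10.8 kcal/mol at B3LYP-D3(BJ)/def2-SVP, 22.3 kcal/mol at B3LYP/6-31G(d), 18.4 kcal/mol at PBE0-D3(BJ)/def2-TZVP and 21.9 kcal/mol at ωB97M-V/def2-TZVP. Take the shifts one at a time. Set against B3LYP-D3(BJ)/def2-SVP, B3LYP/6-31G(d)//B3LYP-D3(BJ)/def2-SVP raises the barrier, counted from the separated molecules, by 11.6 kcal/mol, both in electronic energy in the gas phase. Likewise, set against B3LYP-D3(BJ)/def2-SVP, PBE0-D3(BJ)/def2-TZVP//B3LYP-D3(BJ)/def2-SVP raises the barrier, counted from the separated molecules, by 7.7 kcal/mol, both in electronic energy in the gas phase.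

Last comes where the step leads. The step ends with a -26.8 kcal/mol reaction energy in electronic energy between the minima at the two ends of the path at ωB97M-V/def2-TZVP//B3LYP-D3(BJ)/def2-SVP in the gas phase. The geometry's method gives a -31.6 kcal/mol reaction energy in electronic energy between the minima at the two ends of the path at B3LYP-D3(BJ)/def2-SVP in the gas phase. The step also has a -34.5 kcal/mol reaction energy in electronic energy between the separate, relaxed molecules of the two sides at ωB97M-V/def2-TZVP//B3LYP-D3(BJ)/def2-SVP in the gas phase. The blind forecast of -27.0 kcal/mol for the reaction energy in electronic energy between the separate, relaxed molecules of the two sides at ωB97M-V/def2-TZVP//B3LYP-D3(BJ)/def2-SVP in the gas phase lies 7.5 kcal/mol over the calculated value.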